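What is the barrier of the step `O=[N+]([O-])/[CH:1]=[CH:4]/[CH:3]=[CH2:8].CN(C)C(=O)C[CH:5]=[O:6]>>CN(C)C(=O)C[C@H:5]1[CH2:8][CH:3]=[CH:4][C@@H:1]([N+](=O)[O-])[O:6]1`, and from where and at which level is it counted?

In `[CH2:8]=[CH:3]/[CH:4]=[CH:1]/[N+](=O)[O-]` the nitro group sits on C1, one end of the chain C1, C4, C3, C8, and the other end, C8, is a methylene end. In `CN(C)C(=O)C[CH:5]=[O:6]` the aldehyde carbon C5 bears a methylene that leads on to the dimethylamide group, and O6 is the aldehyde oxygen. Two bonds form, C8-C5 and C1-O6. C5-O6 drops to a single bond, C3-C4 rises to a double bond, and C8-C3 and C4-C1 drop to single bonds. The product `CN(C)C(=O)C[C@H:5]1[CH2:8][CH:3]=[CH:4][C@@H:1]([N+](=O)[O-])[O:6]1` holds a six-membered ring of C5, C8, C3, C4, C1 and O6.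

As drawn, from left to right, this step is a hetero-Diels-Alder reaction of a diene with a heterodienophile.

The forecaster reasoned that the nitro group would activate the diene, which is probably mistaken here, since an acceptor normally makes a diene less reactive towards an aldehyde. The forecaster argued that the barrier would be governed by the carbonyl's reluctance to act as dienophile and by the lost conjugation of the nitro-diene. The reaction was expected to be less favourable than an all-carbon case because a strong carbon-oxygen double bond would be traded for a single bond. Even so, it should release energy overall.

The setting, unless another is named: electronic energy, ωB97M-V/def2-TZVP//B3LYP-D3(BJ)/def2-SVP, the gas phase, with a barrier measured from the separated molecules.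

The endo saddle point then stands at a barrier of 23.3 kcal/mol at ωB97M-V/def2-TZVP//B3LYP-D3(BJ)/def2-SVP in the gas phase, in electronic energy, above the separated molecules. The blind forecast of 22.0 kcal/mol for the barrier in electronic energy above the separated molecules at ωB97M-V/def2-TZVP//B3LYP-D3(BJ)/def2-SVP in the gas phase was 1.3 kcal/mol too low, which counts as a hit.

The second starting point is the complex that the two partners form. Counted from there, the calculation gives a barrier of 29.0 kcal/mol at ωB97M-V/def2-TZVP//B3LYP-D3(BJ)/def2-SVP in the gas phase, in electronic energy, above the complex of the two partners. Next comes the distance between the two zeros themselves.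

Counted from the complex of the two partners the barrier in electronic energy at B3LYP-D3(BJ)/def2-SVP in the gas phase is 9.1 kcal/mol higher than counted from the separated molecules. One caution: in a basis of this size each partner borrows the other's basis functions once the two are close, which lowers the complex and the transition state by a few kcal/mol against the separated molecules (basis-set superposition).

The level of theory is the next question, on unchanged geometries. Level after level on the same structures (the saddle point and the minima on both sides, from B3LYP-D3(BJ)/def2-SVP), the barrier in electronic energy above the separated molecules in the gas phase reads 16.3 kcal/mol at B3LYP-D3(BJ)/def2-SVP, 22.8 kcal/mol at B3LYP-D3(BJ)/def2-TZVP, 25.5 kcal/mol at ωB97X-D/def2-TZVP and 23.3 kcal/mol at ωB97M-V/def2-TZVP. Taken one at a time, set against B3LYP-D3(BJ)/def2-SVP, B3LYP-D3(BJ)/def2-TZVP//B3LYP-D3(BJ)/def2-SVP raises the barrier, counted from the separated molecules, by 6.5 kcal/mol; both barriers are in electronic energy in the gas phase. Likewise, set against B3LYP-D3(BJ)/def2-SVP, ωB97X-D/def2-TZVP//B3LYP-D3(BJ)/def2-SVP raises the barrier, counted from the separated molecules, by 9.2 kcal/mol; both barriers are in electronic energy in the gas phase.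

The step ends with a -22.9 kcal/mol reaction energy at ωB97M-V/def2-TZVP//B3LYP-D3(BJ)/def2-SVP in the gas phase, in electronic energy, between the minima at the two ends of the path. The same minima also show a -20.2 kcal/mol reaction energy at B3LYP-D3(BJ)/def2-SVP in the gas phase, in electronic energy, between the minima at the two ends of the path. The calculation adds a -31.6 kcal/mol reaction energy at ωB97M-V/def2-TZVP//B3LYP-D3(BJ)/def2-SVP in the gas phase, in electronic energy, between the separate, relaxed molecules of the two sides. The blind forecast of -14.0 kcal/mol for the reaction energy in electronic energy between the separate, relaxed molecules of the two sides at ωB97M-V/def2-TZVP//B3LYP-D3(BJ)/def2-SVP in the gas phase was 17.6 kcal/mol too high.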